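In `C[C:2]1=[N+:4]([O-:5])CCC1.C/[CH:9]=[CH:3]\C=O>>C[C@:2]12CCC[N:4]1[O:5][C@@H:9](C)[C@H:3]2C=O`, two bonds have to be made, C2-C3 and O5-C9, and the drawing breaks none outright. C2-N4 drops to a single bond, and C3-C9 drops to a single bond. C2 carries a methyl group and N4 carries O5; C9 carries a methyl group and C3 carries the formyl group. C2, C3, C9, O5 and N4 thus end up in one new ring of the product, five atoms in all. The step drawn here, read from left to right, is a 1,3-dipolar cycloaddition of a nitrone to an alkene.

What has to be known before a barrier is quoted? The first thing is where the structures come from. The saddle point and the minima on both sides were optimised at B3LYP-D3(BJ)/def2-SVP in the gas phase, and every other level is a single point on those structures. The saddle point in question is endo, with the formyl group s-trans to the reacting C3-C9 double bond. How high does it stand at the level of its own geometry? What do the other levels give for it? And how far does each of them stand from that first value?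

What follows is electronic energy at B3LYP-D3(BJ)/def2-SVP in the gas phase, with each barrier counted from the separated molecules, wherever nothing else is named. The calculation gives a barrier of 3.5 kcal/mol above the separated molecules, in electronic energy at B3LYP-D3(BJ)/def2-SVP in the gas phase.

What, then, does each single point give for this saddle point? The first brings a barrier of 13.6 kcal/mol above the separated molecules, in electronic energy at B3LYP/6-31G(d)//B3LYP-D3(BJ)/def2-SVP in the gas phase. The second brings a barrier of 3.2 kcal/mol above the separated molecules, in electronic energy at B3LYP-D3(BJ)/6-31G(d)//B3LYP-D3(BJ)/def2-SVP in the gas phase. The third returns a barrier of 3.9 kcal/mol above the separated molecules, in electronic energy at M06-2X/6-311+G(d,p)//B3LYP-D3(BJ)/def2-SVP in the gas phase. The fourth returns a barrier of 6.2 kcal/mol above the separated molecules, in electronic energy at M06-2X/def2-TZVP//B3LYP-D3(BJ)/def2-SVP in the gas phase. The fifth yields a barrier of 4.4 kcal/mol above the separated molecules, in electronic energy at ωB97X-D/def2-SVP//B3LYP-D3(BJ)/def2-SVP in the gas phase.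

And what of the whole step, from the two starting molecules to the product? The optimised structures carry a -20.6 kcal/mol reaction energy between the separate, relaxed molecules of the two sides, in electronic energy at B3LYP-D3(BJ)/def2-SVP in the gas phase. The first single point has a -12.2 kcal/mol reaction energy between the separate, relaxed molecules of the two sides, in electronic energy at B3LYP/6-31G(d)//B3LYP-D3(BJ)/def2-SVP in the gas phase. The second has a -21.8 kcal/mol reaction energy between the separate, relaxed molecules of the two sides, in electronic energy at B3LYP-D3(BJ)/6-31G(d)//B3LYP-D3(BJ)/def2-SVP in the gas phase. The third has a -28.8 kcal/mol reaction energy between the separate, relaxed molecules of the two sides, in electronic energy at M06-2X/6-311+G(d,p)//B3LYP-D3(BJ)/def2-SVP in the gas phase. The fourth has a -26.1 kcal/mol reaction energy between the separate, relaxed molecules of the two sides, in electronic energy at M06-2X/def2-TZVP//B3LYP-D3(BJ)/def2-SVP in the gas phase. The fifth has a -28.0 kcal/mol reaction energy between the separate, relaxed molecules of the two sides, in electronic energy at ωB97X-D/def2-SVP//B3LYP-D3(BJ)/def2-SVP in the gas phase.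

How far does each barrier stand from the value at the level of the geometry? Take the single points in the order used so far. For the first, from B3LYP-D3(BJ)/def2-SVP to B3LYP/6-31G(d)//B3LYP-D3(BJ)/def2-SVP the barrier, counted from the separated molecules, rises by 10.1 kcal/mol; both barriers are in electronic energy in the gas phase. For the second, from B3LYP-D3(BJ)/def2-SVP to B3LYP-D3(BJ)/6-31G(d)//B3LYP-D3(BJ)/def2-SVP the barrier, counted from the separated molecules, moves by 0.3 kcal/mol: the two values count as about the same; both barriers are in electronic energy in the gas phase. For the third, from B3LYP-D3(BJ)/def2-SVP to M06-2X/6-311+G(d,p)//B3LYP-D3(BJ)/def2-SVP the barrier, counted from the separated molecules, moves by 0.4 kcal/mol: the two values count as about the same; both barriers are in electronic energy in the gas phase. For the fourth, from B3LYP-D3(BJ)/def2-SVP to M06-2X/def2-TZVP//B3LYP-D3(BJ)/def2-SVP the barrier, counted from the separated molecules, rises by 2.7 kcal/mol; both barriers are in electronic energy in the gas phase. For the fifth, from B3LYP-D3(BJ)/def2-SVP to ωB97X-D/def2-SVP//B3LYP-D3(BJ)/def2-SVP the barrier, counted from the separated molecules, moves by 0.9 kcal/mol: the two values count as about the same; both barriers are in electronic energy in the gas phase.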